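The drawing comes first: `FC(F)(F)[C:7]1=[C:1](c2cccc(Cl)c2)[CH2:4][C:8](=[O:9])[CH2:2]1>>[O+:9]#[C-:8].FC(F)(F)[C:7]([C:1](c1cccc(Cl)c1)=[CH2:4])=[CH2:2]`. I start with what hangs on the reacting atoms. C7 carries a trifluoromethyl group. C1, its partner across the ring's carbon-carbon double bond, carries a phenyl ring with a chlorine at the meta position. C4 and C2 are plain methylene carbons, each with two hydrogens and no substituent. C4 sits next to C1 and its aryl ring, and C2 sits next to C7 and its trifluoromethyl group. C8 is the carbonyl carbon, with O9 on it, and it stands between the two methylene carbons. The reactant `[O:9]=[C:8]1[CH2:4][C:1](c2cccc(Cl)c2)=[C:7](C(F)(F)F)[CH2:2]1` is a ketone built on a five-membered ring of C7, C1, C4, C8 and C2. A methylene carbon keeps the carbonyl group apart from the double bond on each side. On the right of the arrow stand two molecules: carbon monoxide, `[C-]#[O+]`, and the diene `[CH2:4]=[C:1]([C:7](=[CH2:2])C(F)(F)F)c1cccc(Cl)c1`, which still has the trifluoromethyl group on C7 and the chlorinated aryl ring on C1.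

As drawn, from left to right, this step is a cheletropic loss of carbon monoxide from a cyclic ketone to a diene.

Now the bookkeeping, atom by atom, the way I would check any scheme. C8 is tied into the ring by two bonds, C4-C8 and C2-C8, and both of them break in the same step. C8 departs with O9, and those two atoms are the whole of the carbon monoxide. C8-O9 goes from the double bond drawn in the ketone to the triple bond drawn in the product. On the carbon skeleton that stays, C4-C1 rises to a double bond and C7-C2 rises to a double bond. C1-C7, the ring's carbon-carbon double bond in the reactant, drops to a single bond. Nothing forms between atoms that were unbonded in the reactant, and the hydrogens stay where they were, on C2 and C4. One molecule goes in and two come out. The ring opens, and C4, C1, C7 and C2 end up as a four-carbon chain with a methylene carbon at each end and the two substituents on its inner carbons, C1 and C7.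

How far a bond has come means the share that it has made of its change in Wiberg bond order between the path's two ends; energies are electronic, at B3LYP-D3(BJ)/def2-SVP, in the gas phase, counted from the minimum at the reactant end of the path. This step's barrier is 55.2 kcal/mol and its reaction energy +30.1 kcal/mol. The saddle point in numbers: C4-C8 2.13 Å (bond order 0.40) and C2-C8 2.12 Å (bond order 0.40). On the mean the two breaking bonds have come 58% of their way at the saddle point; the 333 steps of its class computed alike show a median of 58%, eight of ten between 56% and 60%: this step lies inside that span. Up to a reaction energy of +28.4 kcal/mol, their median, these steps make up the less uphill half, with saddle points at a median of 57%; the other half at 58%: within a point of each other: in this class the two halves do not part; this step is of the more uphill half. Three classes computed alike, in the order of their median reaction energies, each with that median and with the median of how far the bonds have come at its saddle points: 196 steps of the kind a retro-Diels-Alder loss of dinitrogen from the bicyclic adduct of an azine and an alkene: -35.2 kcal/mol, 39%; 97 steps of the kind a transfer of two hydrogens from an amine borane to a carbonyl group: -15.3 kcal/mol, 38%; this step's own class, 333 steps: +28.4 kcal/mol, 58%. A next step of this step's class has 2 points to allow for around the class's median: eight of ten or more of its steps keep within that. On the same geometries the more reliable ωB97M-V/def2-TZVP gives this step a reaction energy of +24.5 kcal/mol. At ωB97M-V/def2-TZVP the median reaction energy for this step's class would be about +24 kcal/mol in place of +28.4 kcal/mol.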